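Given `C[C:4](C)([C:3]#[CH:7])[O:9][S@@:2](=O)c1cccc([N+](=O)[O-])c1>>C[C:4](C)=[C:3]=[CH:7][S:2](=O)(c1cccc([N+](=O)[O-])c1)=[O:9]`, which bonds have to be made and broken, and what does each side consist of? C7-S2 has to be made and C4-O9 has to be broken. The step drawn here, read from left to right, is a [2,3] rearrangement of a propargyl sulfinate to an allenyl sulfone. The reactant is a sulfinate ester. Its sulfur, S2, is a stereocentre as drawn and carries three groups: one doubly bonded oxygen, the ester oxygen O9, and a benzene ring with a nitro group meta to the sulfur. O9 links S2 to C4. C4 bears two methyl groups and the alkyne carbon C3, and C3 is triply bonded to the terminal carbon C7, which carries one hydrogen. The product is an isomer of the reactant, an allenyl sulfone. In it S2 carries two doubly bonded oxygens, one of them O9, along with the nitrophenyl ring and C7, and no configuration is drawn at sulfur. The allene chain is C4, C3, C7: C4 at one end has its two methyl groups, C3 is the central carbon with two double bonds, and C7 at the other end bears the sulfonyl group and one hydrogen. C3-C4 rises to a double bond. O9-S2 rises to a double bond. C7-C3, drawn triple in the reactant, is drawn double in the product. At the transition state the reacting atoms S2, O9, C4, C3 and C7 form a ring of five atoms.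

The two levels differ in how the energy is computed, not in the structures: the geometries are those of B3LYP-D3(BJ)/def2-SVP; the comparison is of electronic energies in the gas phase; by reaction energy is meant the difference between the reactant and the product, each at its lowest located minimum. For this step the calculation gives a reaction energy of -2.5 kcal/mol at B3LYP-D3(BJ)/def2-SVP and of -12.9 kcal/mol at ωB97M-V/def2-TZVP: a shift of -10.4 kcal/mol. In this class, with 85 steps counted, the same change of level shifts the reaction energy by -12.5 kcal/mol in the median, by -13.7 kcal/mol to -11.4 kcal/mol in eight of ten; among those counted, this step lies over that span. For a further step of this class, take 12.5 kcal/mol off its reaction energy at B3LYP-D3(BJ)/def2-SVP to estimate the one at ωB97M-V/def2-TZVP, with a margin of 1.2 kcal/mol, that span's farthest reach from its median; that margin is on the change of level alone. On this step: -2.5 kcal/mol less 12.5 kcal/mol gives -15.0 kcal/mol, against -12.9 kcal/mol at ωB97M-V/def2-TZVP; the two values lie 2.1 kcal/mol apart, outside the margin; taken over unchanged, the value at B3LYP-D3(BJ)/def2-SVP would lie 10.4 kcal/mol from the one at ωB97M-V/def2-TZVP.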